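Notes to self on the closure of `C=C=C(C)/N=N/C` to `C=C1C(C)=NN1C`. What the forecaster could see: the two structures, the list of bonds that change, the level and the medium. What it could not see: any number from the calculation.

Reading the drawn structures is free for anyone. With labels the step is `C=[C:9]=[C:1](C)/[N:2]=[N:3]/C>>C=[C:9]1[N:3](C)[N:2]=[C:1]1C`. C9 is the middle carbon of the allene, C1 carries a methyl group and the azo unit N2, N3, and N3 carries the other methyl group. N3-C9 forms, and that closes a ring of four atoms: C9, C1, N2, N3. C1-C9 drops to a single bond, C1-N2 rises to a double bond, and N2-N3 drops to a single bond. The methylene end on C9 stays outside the ring.

Now the forecast. The forecaster reasoned that the lone pair on N3 could add to the allene pi bond lying across the conjugated chain. It thought that the chain would then close without twisting. The forecaster held that the middle allene carbon should be the site to take up a nitrogen lone pair, which should help the closure. Against this, the forecaster argued that a small ring with two nitrogens would be costly to make and that the new bond would have to be built across an open chain. The forecaster judged the methyl groups to matter only weakly. Weighing the two sides, the forecaster expected a barrier set by both, a forming bond still stretched at the saddle point, and a transition state that would look neither like the open chain nor like the ring.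

Then the calculation, geometry before energy. It puts N3-C9 at 2.02 Å at the transition state, against N3-C9 at 1.44 Å at the product end of the path. For the electronic side, charges are IAO charges and bond orders are Wiberg bond orders in the IAO basis, at B3LYP-D3(BJ)/def2-SVP. The calculation gives N3-C9 with a bond order of 0.52 at the transition state, and N3-C9 stands at 46% of its change in bond order. The other three ring bonds come out as C1-C9 with a bond order of 1.38, C1-N2 with a bond order of 1.37 and N2-N3 with a bond order of 1.46. On the course of the path, along the path the bonds change in one stage. For the two atoms that join, the calculation gives N3 with a charge of -0.13 e at the reactant end of the path and C9 with a charge of 0.02 e. At the saddle point it gives N3 with a charge of -0.12 e at the transition state and C9 with a charge of 0.07 e.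

Energies need a convention: what follows is electronic energy at ωB97M-V/def2-TZVP on geometries from B3LYP-D3(BJ)/def2-SVP in the gas phase wherever nothing else is named, with each barrier counted from the minimum at the reactant end of the path. The calculation gives a 27.6 kcal/mol barrier in electronic energy above the minimum at the reactant end of the path at ωB97M-V/def2-TZVP//B3LYP-D3(BJ)/def2-SVP in the gas phase. For the whole step it gives a reaction energy of -10.0 kcal/mol in electronic energy between the minima at the two ends of the path at ωB97M-V/def2-TZVP//B3LYP-D3(BJ)/def2-SVP in the gas phase.

Verdicts, item by item. On the height of the climb, the blind forecast of 30.0 kcal/mol for the barrier in electronic energy above the minimum at the reactant end of the path at ωB97M-V/def2-TZVP//B3LYP-D3(BJ)/def2-SVP in the gas phase came out 2.4 kcal/mol too high. On the forming bond, the blind forecast of 1.98 Å for N3-C9 at the transition state came out 0.04 Å too short, which counts as a hit. On where the saddle point sits along the path, the blind forecast that the transition state would be central holds: this is a central transition state.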